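`C[C:8](=O)[N+:3]1=[C-:1]C1`

A: C1-C8 forms and C8-N3 breaks. These are the two bonds to keep an eye on in `C[C:8](=O)[N+:3]1=[C-:1]C1>>C[C:8](=O)[C:1]1=[N:3]C1`.

B: Read me the reactant as drawn.

A: In `C[C:8](=O)[N+:3]1=[C-:1]C1` a ring of three atoms holds N3, C1 and a methylene carbon. N3 carries the formal positive charge and the acetyl group, through the carbonyl carbon C8. C1, its neighbour in the ring, carries the formal negative charge.

B: And the product?

A: In `C[C:8](=O)[C:1]1=[N:3]C1` the same acetyl group sits on C1, and the formal charges are gone. The acetyl carbon has moved from one ring atom to the adjacent one.

B: So at the saddle point C8 is in contact with both N3 and C1?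

A: Yes, the reacting atoms C1, N3 and C8 form a ring of three atoms at the saddle point.

B: Where do the geometries come from?

A: The saddle point and the minima on both sides were optimised at B3LYP-D3(BJ)/def2-SVP. The other two levels are single points on those structures.

B: Then state the convention before any energy.

A: Throughout, energies are given in electronic energy at B3LYP-D3(BJ)/def2-SVP in the gas phase, unless something else is named, and a barrier is counted from the minimum at the reactant end of the path.

B: My questions are these. How high is the barrier for this acetyl shift? By how much does the number differ when the level is changed? Start with the shifts.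

A: For the migration of the acetyl group, going from B3LYP-D3(BJ)/def2-SVP to M06-2X/def2-TZVP//B3LYP-D3(BJ)/def2-SVP, in electronic energy in the gas phase, lowers the barrier, counted from the minimum at the reactant end of the path, by 3.0 kcal/mol.

B: And the third level?

A: There, going from B3LYP-D3(BJ)/def2-SVP to ωB97M-V/def2-TZVP//B3LYP-D3(BJ)/def2-SVP, in electronic energy in the gas phase, lowers the barrier, counted from the minimum at the reactant end of the path, by 2.7 kcal/mol.

B: Now the barriers themselves, in the same order.

A: For the saddle point of this step, keeping the structures of the saddle point and of the minima on both sides as B3LYP-D3(BJ)/def2-SVP gave them, the barrier in electronic energy above the minimum at the reactant end of the path in the gas phase is 27.6 kcal/mol at B3LYP-D3(BJ)/def2-SVP, 24.7 kcal/mol at M06-2X/def2-TZVP and 25.0 kcal/mol at ωB97M-V/def2-TZVP.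

B: What about the two ends of the path? How does the product minimum stand against the reactant minimum?

A: At the geometry's own level the calculation finds a reaction energy in electronic energy between the minima at the two ends of the path at B3LYP-D3(BJ)/def2-SVP in the gas phase that comes to -22.4 kcal/mol.

B: Next level.

A: The single points on the two minima yield a reaction energy in electronic energy between the minima at the two ends of the path at M06-2X/def2-TZVP//B3LYP-D3(BJ)/def2-SVP in the gas phase that comes to -22.5 kcal/mol.

B: And the remaining one?

A: For the same pair of minima there is a reaction energy in electronic energy between the minima at the two ends of the path at ωB97M-V/def2-TZVP//B3LYP-D3(BJ)/def2-SVP in the gas phase that comes to -22.7 kcal/mol.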